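The bonds to be made and broken in `O=[C:6]1[CH2:5][C@:4](c2ccccc2)(c2ccncc2)[O:3]1>>O=[C:6]=[O:3].c1ccc([C:4](c2ccncc2)=[CH2:5])cc1` go by their labels: C5-C6 and C4-O3 break, while C5-C4 and O3-C6 each rise to a double bond. The step drawn here, read from left to right, is a loss of carbon dioxide from a beta-lactone ([2+2] cycloreversion to an alkene). The reactant holds a four-membered ring, which runs from C6 through C5 and C4 to O3 and closes back onto C6. C6 is the carbonyl carbon of the lactone: it bears an unlabelled oxygen by a double bond, and its two ring bonds go to C5 and O3. O3 is the ring oxygen, bonded to the two carbons C6 and C4. C5 is a methylene carbon with two hydrogens, lying between C6 and C4. C4 is a stereocentre and bears no hydrogen: beyond its ring bonds to C5 and O3 it carries a phenyl ring and a pyridine ring, the pyridine attached through the ring carbon opposite its nitrogen. Neither of these two rings has a bond on the list of changes. The two bonds that break, C5-C6 and C4-O3, lie opposite each other in the four-membered ring, so the ring parts into two pairs of atoms, C6 with O3 and C5 with C4. One product is carbon dioxide, `O=[C:6]=[O:3]`, where C6 now bears two double bonds to oxygen. The other is the alkene `[CH2:5]=[C:4](c1ccccc1)c1ccncc1`, whose new double bond joins C4 to a terminal methylene end, C5; C4 keeps both rings and is no longer a stereocentre. Both barriers are electronic energies in the gas phase, counted from the reactant at its lowest located minimum, on geometries from B3LYP-D3(BJ)/def2-SVP. Between B3LYP-D3(BJ)/def2-SVP and ωB97M-V/def2-TZVP this step's barrier moves by +7.6 kcal/mol: from 29.2 kcal/mol to 36.8 kcal/mol. Among the 166 steps of its class computed alike the median move is +6.4 kcal/mol; between +4.3 kcal/mol and +8.0 kcal/mol lie eight of ten: this step lies inside that span. What to allow for on a next step of this class computed alike: 2.1 kcal/mol around the barrier at B3LYP-D3(BJ)/def2-SVP with the class's median added, as in eight of ten or more of these steps. For this step the sum is 35.6 kcal/mol and the barrier at ωB97M-V/def2-TZVP 36.8 kcal/mol: 1.2 kcal/mol apart, within the allowance.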